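`[CH:9]#[N+:4][O-:1].COC(=O)[C:2]#[N:8]`

Exam question: follow the step between the two molecules below along its path, and state how high the barrier stands, where the transition state lies and in which sequence the new bonds arise.

Answer: the reacting atoms form a ring of five atoms, O1, N4 and C9 of one molecule, C2 and N8 of the other. The reaction as drawn is `[CH:9]#[N+:4][O-:1].COC(=O)[C:2]#[N:8]>>COC(=O)[c:2]1[o:1][n:4][cH:9][n:8]1`. As drawn, from left to right, this step is a 1,3-dipolar cycloaddition of a nitrile oxide to a nitrile.

In `[CH:9]#[N+:4][O-:1]`, C9 carries one hydrogen and a triple bond to N4, and N4 is joined to O1. In `COC(=O)[C:2]#[N:8]`, C2 is triply bonded to N8 and also carries the ester group. Two bonds form, C9-N8 and O1-C2, and they close the ring of `COC(=O)[c:2]1[n:8][cH:9][n:4][o:1]1`, which runs C2, O1, N4, C9, N8 and back to C2. C9-N4 and N8-C2 are drawn as triple bonds on the left and lie inside the ring on the right, as does N4-O1, which joins its two atoms on both sides. The ester group stays on C2, the ring atom between O1 and N8.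

For the energies, what follows is electronic energy at B3LYP-D3(BJ)/def2-SVP in the gas phase wherever nothing else is named, with each barrier counted from the complex of the two partners. For the bonds, bond orders are Wiberg bond orders in the IAO basis.

Along the path, the atoms to watch are C9 and N8 on one side, O1 and C2 on the other: at 3% of the stretch of the path in which the bonds change the electronic energy at B3LYP-D3(BJ)/def2-SVP in the gas phase is 10.0 kcal/mol above the complex of the two partners, with C9-N8 at 2.33 Å (bond order 0.09), O1-C2 at 2.52 Å (0.06).

Where does the transition state lie? The transition state lies at 29% of the stretch of the path in which the bonds change. How high does it stand above the complex? The calculation gives a barrier of 16.6 kcal/mol in electronic energy above the complex of the two partners at B3LYP-D3(BJ)/def2-SVP in the gas phase. Beside it stands a barrier of 19.4 kcal/mol in electronic energy above the complex of the two partners at ωB97M-V/def2-TZVP//B3LYP-D3(BJ)/def2-SVP in the gas phase. How far have the two forming bonds come at the transition state? The two forming bonds have made 23% of their change in bond order at the transition state, on average: by that measure (under 40% early, over 60% late) it is early; where it lies on the way, in per cent of the stretch, is another measure.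

Do C9-N8 and O1-C2 change together or one after the other? Along the path C9-N8 changes before O1-C2. Each bond has its own midpoint: C9-N8 reaches half of its change at 42% of the stretch of the path in which the bonds change, and O1-C2 reaches half of its change at 67% of that stretch. The path has a single stage.

Then look again at C9-N8 and O1-C2: at 52% of the stretch of the path in which the bonds change the electronic energy at B3LYP-D3(BJ)/def2-SVP in the gas phase is 5.5 kcal/mol above the complex of the two partners, with C9-N8 at 1.62 Å (bond order 0.82), O1-C2 at 2.13 Å (0.41). At 52% of that stretch the path is not yet at its end: the energy there lies 56.0 kcal/mol above the minimum at the product end of the path. The whole step has a reaction energy of -50.5 kcal/mol in electronic energy between the minima at the two ends of the path at B3LYP-D3(BJ)/def2-SVP in the gas phase.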